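Let us begin with what stands on the board before any calculation enters. On the left we have `c1ccc([C:1]#[N+:9][S-:6])cc1`, and we read it from one end to the other. The phenyl ring sits on C1, C1 is triply bonded to N9, and N9 carries S6, with the formal positive charge on N9 and the formal negative charge on S6. Its partner is `CC(C)C[C:8]#[CH:4]`. Here C8 bears the isobutyl group, C4 bears a single hydrogen, and the two carbons share a triple bond. That gives us four different ends: C1 with its phenyl group, S6 with no substituent at all, C8 with the isobutyl group and C4 with its hydrogen.

Two new bonds have to close a ring, and the ends can meet in two ways. One way is `c1ccc([C:1]#[N+:9][S-:6])cc1.CC(C)C[C:8]#[CH:4]>>CC(C)C[c:8]1[c:1](-c2ccccc2)[n:9][s:6][cH:4]1`, where C1-C8 forms and S6-C4 forms; we call this the substituted carbon at carbon path. The other way is `c1ccc([C:1]#[N+:9][S-:6])cc1.CC(C)C[C:8]#[CH:4]>>CC(C)C[c:8]1[s:6][n:9][c:1](-c2ccccc2)[cH:4]1`, where C1-C4 forms and S6-C8 forms; this is the substituted carbon at sulfur path. Either way the product has a five-membered ring holding sulfur, nitrogen and three carbons. The drawn products show the difference. In `CC(C)Cc1csnc1-c1ccccc1` the phenyl and isobutyl groups stand on adjacent ring carbons. In `CC(C)Cc1cc(-c2ccccc2)ns1` the isobutyl group stands on a ring carbon bonded to sulfur, and the ring hydrogen sits on the carbon between that one and the phenyl-bearing carbon.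

What might the structures alone tell us about the fork? The forecaster reasoned that orbital matching alone would pair S6 with C4 and C1 with C8, which is probably mistaken, as the usual picture pairs the electrophilic C1 with the terminal C4, and S6 with C8. It thought that the supposed electronic bias would be weak with an alkyl group on the triple bond. The forecaster argued that joining C1 to C8 would force the phenyl and isobutyl groups into neighbouring positions. It reasoned that the bare sulfur would tolerate the isobutyl group as a neighbour far more readily. The forecaster expected that the substituted carbon at sulfur path would have the lower barrier.

We need energies now: the level is ωB97M-V/def2-TZVP//B3LYP-D3(BJ)/def2-SVP in the gas phase, the energies are given in electronic energy and a barrier is counted from the separated molecules, unless something else is named. For the barriers themselves, the blind forecast that the substituted carbon at sulfur path would have the lower barrier does not hold: the barrier in electronic energy above the separated molecules at ωB97M-V/def2-TZVP//B3LYP-D3(BJ)/def2-SVP in the gas phase on the substituted carbon at sulfur path, 11.5 kcal/mol, and that on the substituted carbon at carbon path, 12.1 kcal/mol, are about the same.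

Those barriers belong to two saddle points, and we want to look at each of them. For the progress of the forming bonds, bond orders are Wiberg bond orders in the IAO basis, at B3LYP-D3(BJ)/def2-SVP. Take the path that brings the phenyl-bearing and isobutyl-bearing carbons into contact: the optimised structure has 2.34 Å for C1-C8 and 2.64 Å for S6-C4 at the transition state of the substituted carbon at carbon path. At the transition state of the substituted carbon at carbon path, S6-C4 and C1-C8 are about equally far along. Now the rival path, where the isobutyl-bearing carbon meets sulfur: its optimised structure has 2.25 Å for C1-C4 and 2.82 Å for S6-C8 at the transition state of the substituted carbon at sulfur path.

What do we write down for the gap between the two? The barrier in electronic energy above the separated molecules at ωB97M-V/def2-TZVP//B3LYP-D3(BJ)/def2-SVP in the gas phase of the substituted carbon at carbon path and that of the substituted carbon at sulfur path lie 0.6 kcal/mol apart, which counts as about the same. The substituted carbon at sulfur path and the substituted carbon at carbon path lie too close to name a winner.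

Next we set the two saddle points side by side. The two paths are about the same in the mean share of their change in bond order that the two forming bonds have made and the synchronicity, all at the transition state. On the position along the path, the transition state is early in both paths.

We still owe a look to the two rings we drew at the start. The reaction energy in electronic energy between the separate, relaxed molecules of the two sides at ωB97M-V/def2-TZVP//B3LYP-D3(BJ)/def2-SVP in the gas phase on the substituted carbon at sulfur path, -86.0 kcal/mol, is lower than that on the substituted carbon at carbon path, -84.2 kcal/mol.

Last on the board come the barriers from the method that gave us the geometries: the barrier in electronic energy above the separated molecules at B3LYP-D3(BJ)/def2-SVP in the gas phase on the substituted carbon at sulfur path, 7.4 kcal/mol, and that on the substituted carbon at carbon path, 8.4 kcal/mol, are about the same.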